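How high is the barrier for this step at copper? A sound exam answer begins with the structure and reaches the energy last, and the step is drawn here: `[CuH:3]<-1<-2(<-[P](C)(C)CC[P]2(C)C)<-[CH:2](=[CH2:1]1)CSc1sc(NC(=S)Nc2ccc(Br)cc2)nn1>>[Cu:3]<-1([CH2:1][CH2:2]CSc2sc(nn2)NC(=S)Nc2ccc(cc2)Br)<-[P](CC[P]1(C)C)(C)C`

What happens here is the shift of a hydride from copper to the inner carbon of a bound alkene. The alkene is made of C1 and C2, where C1 is the end carbon and C2 is the inner carbon. C2 also holds a side chain that ends in a bromophenyl thiourea. Both geometries and energies are those of OrbMol v2 (a neural network potential); the potential was trained to reproduce ωB97M-V/def2-TZVPD, and geometries and energies carry a correction from a small network, which learned at that level from related steps but from none that leave copper on the end carbon.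

The candidate now reads the metal. At the start Cu3 bears bis(dimethylphosphino)ethane. Its phosphorus atoms and Cu3 lie in a five-membered chelate ring, and that ring is present on both sides of the step. Cu3 also holds H3 and the alkene, side-on through C1 and C2. As drawn, C2-H3 forms while Cu3-H3 and Cu3-C2 break. Cu3-C1 remains. After the step, the product is a copper alkyl: C1 is a methylene carbon on Cu3, and C2 holds the former H3, C1 and the side chain.

The drawing leaves some matters open. Which way does the addition run? The direction of addition was fixed by the drawing and not chosen by the calculation, and the direction with Cu3 on C2 is not told here. Does the hydride reach the alkene before it reaches any other group of the molecule? Whether the hydride would take another group of the molecule first was not examined. Which spin state applies? The complex was computed as a singlet at all three points.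

The shape comes next, beginning with the bonds at the metal. Cu3-H3 goes from 1.58 Å before the step to 1.62 Å at the saddle point. Cu3-C2 is 2.12 Å before the step and 2.10 Å at the saddle point. The alkene itself comes after these. Before the step C2-C1 is 1.37 Å, at the transition state 1.42 Å. The new bond to H3 completes the picture at the transition state. C2-H3 is 1.64 Å in the transition state. No bond lengths are given for the end, as too few were checked.

The opening question can now be answered. Numbers mean gas-phase electronic energy, measured from the first minimum. The step has a barrier that comes to 10.3 kcal/mol. One starting conformer lies behind the barrier. The second minimum sits 16.0 kcal/mol below the first, which leaves a return barrier of 26.3 kcal/mol. One condition belongs beside these figures in a full answer. Zero-point energy is left out of the electronic energies, and a hydrogen moves in this step.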